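In `CC(C)(C)Oc1cccc(-[c:6]2[n:2][s:3][c:1](=O)[o:5]2)c1>>CC(C)(C)Oc1cccc([C:6]#[N+:2][S-:3])c1.O=[C:1]=[O:5]` two bonds have to break, C6-O5 and S3-C1, and no bond is drawn as forming. The ring of the reactant `CC(C)(C)Oc1cccc(-[c:6]2[n:2][s:3][c:1](=O)[o:5]2)c1` holds five atoms: one sulfur, one nitrogen, one oxygen and two carbons. It links C6 to N2, N2 to S3, S3 to C1, C1 to O5 and O5 back to C6. C1 also carries a carbonyl oxygen, and C6 carries the benzene ring with its tert-butoxy group.

What leaves, and what stays? Cutting C6-O5 and S3-C1 splits the ring into two fragments. C1 departs with O5 and the carbonyl oxygen as `O=C=O`. C6, N2 and S3 stay on the benzene ring as `CC(C)(C)Oc1cccc([C:6]#[N+:2][S-:3])c1`, drawn with a triple bond between C6 and N2 and with formal charges on N2 and S3. The step drawn here, read from left to right, is a loss of carbon dioxide from a 1,3,4-oxathiazol-2-one to a nitrile sulfide.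

How high is the saddle point between these two ends? One saddle point can be quoted as several numbers, all of them correct, so a further question comes with it: which zero and which level stand behind a figure? Barriers are counted from the reactant at its lowest located minimum; unless something else is named they are given in electronic energy, in the gas phase, at ωB97M-V/def2-TZVP//B3LYP-D3(BJ)/def2-SVP. The calculation finds a 40.7 kcal/mol barrier in electronic energy above the reactant at its lowest located minimum at ωB97M-V/def2-TZVP//B3LYP-D3(BJ)/def2-SVP in the gas phase.

What becomes of that figure when the geometries are kept and only the level changes? With the saddle point and the minima on both sides kept as optimised at B3LYP-D3(BJ)/def2-SVP, the barrier in electronic energy above the reactant at its lowest located minimum in the gas phase comes to 32.7 kcal/mol at B3LYP-D3(BJ)/def2-SVP, 32.2 kcal/mol at B3LYP-D3(BJ)/def2-TZVP, 38.0 kcal/mol at M06-2X/6-311+G(d,p), 40.0 kcal/mol at ωB97X-D/def2-TZVP and 40.7 kcal/mol at ωB97M-V/def2-TZVP.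

How far does each of these levels stand from the level of the geometries themselves? Three comparisons settle that. In the first, set against B3LYP-D3(BJ)/def2-SVP, B3LYP-D3(BJ)/def2-TZVP//B3LYP-D3(BJ)/def2-SVP moves the barrier, counted from the reactant at its lowest located minimum, by 0.5 kcal/mol, which counts as about the same, both in electronic energy in the gas phase. In the second, set against B3LYP-D3(BJ)/def2-SVP, M06-2X/6-311+G(d,p)//B3LYP-D3(BJ)/def2-SVP raises the barrier, counted from the reactant at its lowest located minimum, by 5.3 kcal/mol, both in electronic energy in the gas phase. In the third, set against B3LYP-D3(BJ)/def2-SVP, ωB97X-D/def2-TZVP//B3LYP-D3(BJ)/def2-SVP raises the barrier, counted from the reactant at its lowest located minimum, by 7.3 kcal/mol, both in electronic energy in the gas phase.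

One question remains: where does the step lead in energy?

The step has a reaction energy in electronic energy between the minima at the two ends of the path at B3LYP-D3(BJ)/def2-SVP in the gas phase that comes to 7.3 kcal/mol. The step has a reaction energy in electronic energy between the minima at the two ends of the path at ωB97M-V/def2-TZVP//B3LYP-D3(BJ)/def2-SVP in the gas phase that comes to 16.3 kcal/mol.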